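Start with what is drawn. In `C[C:4]1=[C:6](c2cccc(F)c2)[CH2:2][O:7][S@@:1](=O)[CH2:9]1` a methyl group sits on C4 and a phenyl ring on C6, and that phenyl ring carries fluorine meta to its link with C6. C4 and C6 share the one carbon-carbon double bond of a six-membered ring, whose other members are C2, O7, S1 and C9. The whole step as drawn is `C[C:4]1=[C:6](c2cccc(F)c2)[CH2:2][O:7][S@@:1](=O)[CH2:9]1>>C[C:4]([C:6](c1cccc(F)c1)=[CH2:2])=[CH2:9].O=[S:1]=[O:7]`. As drawn, from left to right, this step is a retro-hetero-Diels-Alder loss of sulfur dioxide from a sultine to a diene.

Left side: one molecule, the sultine. C2 is a methylene group between C6 and O7, and C9 is a methylene group between C4 and S1. Each of these two carbons carries two hydrogens and no other group. S1 has three partners: O7 and C9 in the ring, plus an oxygen doubly bonded outside the ring. S1 is also a stereocentre as drawn.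

Right side: two separate molecules. One is the open-chain diene `[CH2:9]=[C:4](C)[C:6](=[CH2:2])c1cccc(F)c1`, with C9 and C2 as its methylene ends and C4 and C6 as its inner carbons. Among the heavy atoms, C9 is now bonded to C4 alone and C2 to C6 alone. The other is sulfur dioxide, `O=[S:1]=[O:7]`, which holds S1, O7 and the oxygen from outside the ring, and has no stereocentre at S1.

Two bonds break: C9-S1 and C2-O7. No pair of atoms unbonded on the left is bonded on the right. C9-C4 rises to a double bond, C6-C2 rises to a double bond and O7-S1 rises to a double bond, while C4-C6 drops to a single bond.

The energies are electronic, in the gas phase; by reaction energy is meant the difference between the separate, relaxed molecules of the two sides; both levels are run on one set of geometries, from B3LYP-D3(BJ)/def2-SVP. At M06-2X/def2-TZVP this step's reaction energy is 12.2 kcal/mol; at ωB97M-V/def2-TZVP it is 10.3 kcal/mol: the reaction energy shifts by -1.9 kcal/mol. Over 326 counted steps of this class, the same change of level shifts the reaction energy by -2.0 kcal/mol in the median, by -2.5 kcal/mol to -1.1 kcal/mol in eight of ten; among those counted, this step lies inside that span. For a further step of this class, the reaction energy at ωB97M-V/def2-TZVP is estimated as the one at M06-2X/def2-TZVP less 2.0 kcal/mol, with a margin of 0.9 kcal/mol, that span's farthest reach from its median; that margin is on the change of level alone. On this step: 12.2 kcal/mol less 2.0 kcal/mol gives 10.2 kcal/mol, against 10.3 kcal/mol at ωB97M-V/def2-TZVP, a gap of 0.1 kcal/mol, inside the margin.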